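Note to self on this step, drawn as `COc1cc(/C=N/NC(=O)c2ccncc2)[c:1]([O:6][C:3](C)(C)[CH:10]=[CH2:5])[cH:9][c:8]1O>>COC1=[C:8](O)[C@H:9]([CH2:5][CH:10]=[C:3](C)C)[C:1](=[O:6])C(/C=N/NC(=O)c2ccncc2)=C1`.

C3 carries two methyl groups and is bonded to O6 and to C10. C10 and C5 are the vinyl carbons, with C5 at the terminus. O6 sits on the ring carbon C1. C9, next to C1, is a ring carbon with one hydrogen. C8, next to C9, has a hydroxy group, and the ring carbon beside C8 has the methoxy group. The hydrazone arm sits on the other ring neighbour of C1.

Two bonds change as drawn: C5-C9 forms and C3-O6 breaks. O6-C1 becomes double, C10-C3 turns into a double bond, and C5-C10 turns into a single bond.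

The change drawn is a Claisen shift of an allyl aryl ether.

The forecaster reasoned that the ring would pay the full cost of losing its aromatic character. The forecaster judged that the methyl groups on C3 would lower the barrier, because a tertiary allylic centre would stabilise developing cation and radical character. The forecaster thought the hydroxy and methoxy groups would push some electron density into the ring. It expected the hydrazone arm to give the developing carbonyl at C1 modest help.

The forecaster pictured a dissociative transition state with bond breaking running ahead of bond formation. It expected C3-O6 to stretch far before C5 binds firmly. The forecaster expected the bond to C9 to be reluctant because it would disrupt the ring. It expected C5-C9 to remain the longer of the two at the transition state.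

Now the geometry. The ether link shows a C3-O6 separation of 1.46 Å at the reactant end. The saddle point has lengths of 2.18 Å for C5-C9 and 2.20 Å for C3-O6 at the saddle point. For the forming bond, the guess of 2.50 Å for C5-C9 ended up 0.32 Å too long. The forecast of 2.35 Å for C3-O6 was 0.15 Å too long. The new bond shows C5-C9 measuring 1.57 Å at the product end.

How far has each bond changed? GFN2-xTB supplied the bond orders, of Wiberg's kind. The two drawn changes come out as C5-C9 with a bond order of 0.33 at the saddle and C3-O6 with a bond order of 0.22. On the ring side sit O6-C1 with a bond order of 1.48, C1-C9 with a bond order of 1.17 and C9-C8 with a bond order of 1.26. In the three-carbon chain, C10-C3 with a bond order of 1.42 goes with C5-C10 with a bond order of 1.48.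

Next, the cost in energy. Energies are gas-phase electronic energy, measured from the path's first minimum, unless noted. The source of energies and geometries is the neural network potential OrbMol v2. The calculation puts the step at a barrier of 33.6 kcal/mol. The blind guess of 31.0 kcal/mol for the barrier was 2.6 kcal/mol too low. The step closes with a reaction energy that comes to 9.5 kcal/mol between the path's two minima. One initial conformer lies behind the barrier. The potential aims to copy ωB97M-V in def2-TZVPD. To agree with DFT on steps of this kind, the energy of the saddle point was lowered by three tenths of a kcal/mol.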